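`CC(C)[C:8]#[N+:7][O-:6].C/[CH:4]=[CH:3]/Cl`

Bonds to make: C8-C4 forms between the carbon end of one molecule and the methyl-bearing carbon of the other, and O6-C3 forms between the oxygen end and the chlorine-bearing carbon. Nothing has to break outright. As drawn, C8-N7 goes from a triple to a double bond, and C4-C3 drops to a single bond. The whole change, with labels: `CC(C)[C:8]#[N+:7][O-:6].C/[CH:4]=[CH:3]/Cl>>CC(C)[C:8]1=[N:7][O:6][C@@H:3](Cl)[C@@H:4]1C`.

Now the two molecules, one at a time. The first is `CC(C)[C:8]#[N+:7][O-:6]`, plain form `CC(C)C#[N+][O-]`. Its reacting unit is a chain of three atoms, C8, N7 and O6, with a formal positive charge on N7 and a formal negative charge on O6. C8 has no hydrogen; its one substituent is an isopropyl group, attached through the isopropyl group's central carbon. O6 is terminal and carries nothing else.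

The second is `C/[CH:4]=[CH:3]/Cl`, plain form `C/C=C/Cl`, a chloropropene with the (E) arrangement. Each alkene carbon has one hydrogen. C4 also carries the methyl group and C3 also carries the chlorine, with those two groups across the double bond from each other.

The product is `CC(C)C1=NO[C@@H](Cl)[C@@H]1C`, labelled `CC(C)[C:8]1=[N:7][O:6][C@@H:3](Cl)[C@@H:4]1C`, and it is neutral, with both formal charges gone. Its five-membered ring runs C8, N7, O6, C3, C4 and back to C8, an isoxazoline with one double bond in the ring. Every group stays on its original atom. The isopropyl group sits on C8, the ring carbon of the double bond to N7. The chlorine sits on C3, now bonded to the ring oxygen, and C3 keeps its hydrogen. The methyl group sits on C4, now the ring neighbour of C8, and C4 keeps its hydrogen as well. C3 and C4 are both stereocentres in the drawn product.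

30 reactions that we have computed ourselves make up a card of this reaction's class: each, as drawn, a 1,3-dipolar cycloaddition of a nitrile oxide to an alkene, each with a path that joins its two ends; all of them pair a nitrile oxide with an (E)-1,2-disubstituted alkene, come from parent structures in which the group on the nitrile oxide's carbon and the (E) group across the double bond from the methyl group are varied, and have 9 to 11 non-hydrogen atoms in all. Energies are electronic energies at ωB97M-V/def2-TZVP//B3LYP-D3(BJ)/def2-SVP in the gas phase; a barrier counts from the separated molecules. The card's barriers have a median of 11.7 kcal/mol; eight of ten lie between 8.8 kcal/mol and 14.7 kcal/mol. The card's test on itself: each member is left out in turn and given the median of the others; the mean absolute error is 2.4 kcal/mol, and 43% of the estimates lie within two kcal/mol. The card's estimate for this reaction, made without it, comes to 11.4 kcal/mol. The calculation gives a barrier of 15.2 kcal/mol. Among the card's barriers this one lies over the upper end of the span that holds eight of ten. The estimate came out 3.8 kcal/mol too low, a miss larger than the card's mean error of 2.4 kcal/mol. At the saddle point, for C8-C4 eight of ten of the card's reactions have 2.12 Å to 2.23 Å, the card estimates 2.20 Å, and the calculation gives 2.14 Å; for O6-C3 eight of ten of the card's reactions have 2.19 Å to 2.61 Å, the card estimates 2.39 Å, and the calculation gives 2.37 Å. The saddle point is early, judged by how far the bond changes have come.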